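`O=[CH:9][NH:7][CH:2]1CC1`

Which bonds have to be made and which broken among the named atoms C2, H2, N7 and C9 in `O=[CH:9][NH:7][CH:2]1CC1>>C1C[C:2]1=[NH:7].O=[CH2:9]`? A class here gathers steps in which the same bonds change; in this step a carbon-hydrogen bond forms, a carbon-hydrogen bond breaks, a carbon-nitrogen bond breaks and a carbon-nitrogen single bond becomes a double bond; its fellow members are steps that start from one molecule, from two public data sets, recomputed here. The class takes in which changing bonds share an atom and leaves out all else in a structure; in size the members go up to 10 non-hydrogen atoms.

What do you have on the left? One molecule, a formamide with a cyclopropyl group on its nitrogen. C9 is the formyl carbon: it carries a doubly bonded oxygen, one hydrogen and the single bond to N7. N7 carries one hydrogen and links C9 to C2. C2 is a carbon of the three-membered ring; besides N7 and its two ring neighbours it carries H2. Where does H2 end up? On C9: C2-H2 breaks and C9-H2 forms. C9-N7 breaks as well, and the one molecule becomes two. N7-C2 rises to a double bond. And at the saddle point? There C2, H2, C9 and N7 form a ring of four atoms.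

What do you have on the right? Two molecules. The first, `[NH:7]=[C:2]1CC1`, is cyclopropanimine: what is new in it is the carbon-nitrogen double bond, with no hydrogen left on C2. The second, `[CH2:9]=O`, is formaldehyde, where C9 now bears two hydrogens, one of them the former H2.

The two barriers are taken from the minimum at the reactant end of the path; one level serves throughout, B3LYP-D3(BJ)/def2-SVP, for geometries and harmonic frequencies too; free energies are for an ideal gas at 1 atm, 298.15 K; in this class one molecule passes through the saddle point. Zero-point energy, thermal enthalpy and entropy all change on the way up; the first two changes, and minus the temperature times the third, make the electronic barrier a free energy of activation. In electronic energy the barrier is 95.9 kcal/mol, in free energy 91.3 kcal/mol: this step's correction comes to -4.6 kcal/mol. In the 83 steps counted for this class the median correction is -3.5 kcal/mol, four in five from -5.1 kcal/mol to -2.4 kcal/mol; this step's correction lies inside that range. An estimate for a further step of the class: its electronic barrier with 3.5 kcal/mol taken off, give or take 1.6 kcal/mol; at least four counted steps in five bear that out. 95.9 kcal/mol less 3.5 kcal/mol leaves 92.4 kcal/mol; computed: 91.3 kcal/mol; the gap, 1.1 kcal/mol, lies inside the margin.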